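`CC(=O)[CH:3]=[N+:8]=[N-:6].CS(=O)(=O)[C:5]#[N:4]>>CC(=O)[C@H:3]1[N:8]=[N:6][N:4]=[C:5]1S(C)(=O)=O`

`CC(=O)[CH:3]=[N+:8]=[N-:6].O=S(=O)(c1ccc(Cl)cc1)[C:5]#[N:4]>>CC(=O)[C@@H:3]1[N:8]=[N:6][N:4]=[C:5]1S(=O)(=O)c1ccc(Cl)cc1`

The two reactions drawn here belong to one class: read from left to right, each is a 1,3-dipolar cycloaddition of a diazo compound to a cyano group.

The single change between the two structures lies on the sulfonyl group of the cyanide partner: the methyl member carries a methyl group on sulfur, and the 4-chlorophenyl member carries a 4-chlorophenyl group there. The other partner is identical in both reactions. It is a diazo ketone in which C3 bears one hydrogen and an acetyl group and is linked to the nitrogen pair N8 and N6, with the formal positive charge on N8 and the formal negative charge on N6. The cyanide partner presents its cyano group, made up of C5 and N4, with C5 bonded to sulfur. In both reactions two bonds form, C3-C5 and N6-N4. As drawn, C3-N8 drops to a single bond, and C5-N4 passes from a triple bond to a double bond. The sulfur atom is a neighbour of C5, an atom that gains a bond. The varied group is attached to that sulfur, two bonds from C5, and it takes part in neither new bond. Each product is a neutral five-membered ring of C3, N8, N6, N4 and C5, three nitrogens and two carbons. The acetyl group and the hydrogen stand on C3, and the sulfonyl group, with its methyl or 4-chlorophenyl group, stands on C5.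

The level and the medium stay the same throughout: B3LYP-D3(BJ)/def2-SVP, in the gas phase; the geometries come from B3LYP-D3(BJ)/def2-SVP for both kinds of energy, the harmonic frequencies from the same level; at 1.0 kcal/mol or less a gap counts as too close to call; the zero of both barriers is the separated molecules; 298.15 K and 1 atm, ideal gas, are the conditions of the free energies; two freely moving molecules have become one body at the saddle point, which trades translation and rotation for vibration, and the free energy counts this trade where the electronic energy does not.

For the methyl member the barrier in electronic energy is 4.2 kcal/mol, for the 4-chlorophenyl member it is 5.7 kcal/mol, a gap of 1.5 kcal/mol with the methyl member as the lower.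

In free energy, the methyl member has a barrier of 18.9 kcal/mol and the 4-chlorophenyl member one of 20.1 kcal/mol; between the two lies a gap of 1.2 kcal/mol, the methyl member being the lower.

Going from electronic energy to free energy, the barrier of the methyl member moves by +14.7 kcal/mol, that of the 4-chlorophenyl member by +14.4 kcal/mol; taken as the 4-chlorophenyl member's barrier less the methyl member's, the gap is +1.5 kcal/mol in electronic energy and +1.2 kcal/mol in free energy, a move of 0.3 kcal/mol.

With 32 pairs of 31 reactions of this class counted, the median size of a barrier's move is 13.7 kcal/mol, that of a gap's move 0.7 kcal/mol; 1.2 kcal/mol or less is the move of eight gaps in ten; of the 23 pairs whose gap is called in electronic energy, the order in free energy is the same in 17, the reverse in none and too close to call in 6; the count takes in this pair too.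

As for a further pair of this class, carry the gap over from electronic energy to free energy unchanged and allow 1.2 kcal/mol, which covers eight cases of ten; against a gap's 0.7 kcal/mol, a barrier's own median move is 13.7 kcal/mol: twice as much or more; what is counted is what the change of the kind of energy does to a pair's gap, not the error of the harmonic treatment.

This pair's own move of the gap, 0.3 kcal/mol, lies within the 1.2 kcal/mol that covers eight cases of ten; the methyl member has the lower barrier in electronic energy and in free energy alike: the order holds.

How often such an estimate holds was counted on some computed cases of the class; for further cases it may hold less often.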